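The question is which bonds have to be made and broken in the step `CCC[C:9]#[N+:6][S-:8].C[C:5]#[C:3]C=O>>CCC[c:9]1[n:6][s:8][c:3](C=O)[c:5]1C`, and what barrier the step faces. Two bonds have to be made, C9-C5 and S8-C3, and no bond breaks. C9-N6 and C5-C3 are the other two bonds that change: each is triple as drawn on the left, each is a ring bond on the right, and the order of each comes down.

One partner is a nitrile sulfide. C9 carries the propyl chain and is triply bonded to N6, and N6 is joined to S8. As drawn, N6 bears a formal positive charge and S8 a formal negative charge, and the ends of this three-atom chain are C9 and S8. The other partner is an alkyne with an aldehyde at one end. C5 carries the methyl group, C3 carries the formyl group, and C5-C3 is the triple bond between them.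

The chain has two ends and the alkyne has two different carbons, so two pairings are open. The one drawn joins C9 to C5 and S8 to C3: the carbon with the propyl chain meets the carbon with the methyl group, and sulfur meets the carbon with the formyl group. C9-C5 and S8-C3 form in the same step. The product is an isothiazole, a five-membered ring of S8, N6, C9, C5 and C3. N6 and S8 stay bonded to each other, and C3 and C5 stay neighbours. Going round the ring from sulfur, C3 bears the formyl group, C5 the methyl group and C9 the propyl chain, and C9 closes the circle at N6. The product is drawn with no formal charges. The propyl chain, the methyl group and the formyl group come through unchanged as drawn.

Each number in a solvent rests on single points at the gas-phase geometries, in electronic energy at B3LYP-D3(BJ)/def2-SVP, and is set against the gas phase; the barrier is counted from the complex of the two partners; up to 0.5 kcal/mol counts as about the same. The calculation gives the step a barrier of 16.8 kcal/mol in the gas phase. Acetonitrile lowers the barrier by 2.2 kcal/mol in the conductor-like model and lowers it by 2.3 kcal/mol in SMD. Toluene lowers the barrier by 1.0 kcal/mol in the conductor-like model and lowers it by 0.8 kcal/mol in SMD. Of the two solvents in the conductor-like model, acetonitrile gives the lower barrier, by 1.2 kcal/mol. Charges are IAO charges. The labelled atoms are C9, N6 and S8 of the nitrile sulfide and C5 and C3 of the alkyne: C9-C5 and S8-C3 form between them, and C9-N6 and C5-C3 come down in bond order. Signs aside, the labelled atoms bear 0.13 e less charge at the transition state than at the reactant end of the path. In every 100 steps computed alike whose labelled atoms bear over 0.10 e less charge, signs aside, at the transition state, acetonitrile in the conductor-like model lowers the barrier in 31, raises it in 34 and leaves it about the same in 35: this step belongs to the 31 with the lower barrier; in SMD acetonitrile lowers this step's barrier.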